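The methoxymethyl member: `Cl[C:8]#[N+:1][O-:3].COC[C:6]#[N:7]>>COC[c:6]1[o:3][n:1][c:8](Cl)[n:7]1`. The oxazol-2-yl member: `Cl[C:8]#[N+:1][O-:3].c1coc([C:6]#[N:7])n1>>Cl[c:8]1[n:1][o:3][c:6](-c2ncco2)[n:7]1`.

Each of the two reactions drawn here, read from left to right, is a 1,3-dipolar cycloaddition of a nitrile oxide to a cyano group.

Same in both: the nitrile oxide. Chlorine sits on C8, C8 is triple-bonded to N1, and N1 is bonded to O3, with the formal plus charge on N1 and the formal minus on O3. The other partner in each case is a nitrile, its cyano group being the triple bond N7-C6. Two bonds form, the same two in both members: C8-N7 and O3-C6. Nothing breaks as drawn. C8-N1 and N7-C6 start as triple bonds and end up as ring bonds, and the product carries no formal charges.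

The one change is the group on C6. In the methoxymethyl member it is a methylene carbon carrying a methoxy group. In the oxazol-2-yl member it is an oxazole ring, attached through the ring carbon between its oxygen and its nitrogen. Note for later: in both members the group is bonded directly to C6, an atom that gains a bond to O3.

Each product is a five-membered oxadiazole ring, running C6, O3, N1, C8, N7 and back to C6. Chlorine stays on C8 and the varied group stays on C6. In the oxazol-2-yl member's product, two five-membered rings are joined by a single bond.

The numbers compared are barriers at B3LYP-D3(BJ)/def2-SVP in the gas phase; each structure is optimised at B3LYP-D3(BJ)/def2-SVP, and the harmonic frequencies are computed on it at the same level; two barriers that lie 1.0 kcal/mol or less apart count as too close to call; for either member a barrier is the height above the separated molecules; a zero-point-corrected energy holds the electronic energy and the zero-point energy of the harmonic vibrations.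

In electronic energy one finds a barrier of 5.4 kcal/mol for the methoxymethyl member and of 7.5 kcal/mol for the oxazol-2-yl member: the two lie 2.1 kcal/mol apart, and the methoxymethyl member has the lower barrier.

For the methoxymethyl member the barrier in the zero-point-corrected energy is 6.2 kcal/mol, for the oxazol-2-yl member it is 8.1 kcal/mol; the gap is 1.9 kcal/mol, and the lower barrier is the methoxymethyl member's.

The barriers move by +0.8 kcal/mol for the methoxymethyl member and by +0.6 kcal/mol for the oxazol-2-yl member between electronic energy and the zero-point-corrected energy; the gap, the oxazol-2-yl member's barrier less the methoxymethyl member's, goes from +2.1 kcal/mol to +1.9 kcal/mol: a move of 0.2 kcal/mol.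

Across 60 counted pairs of 45 reactions in this class, a gap moves by 0.3 kcal/mol in the median where a barrier moves by 0.8 kcal/mol (sizes alone), and by 0.6 kcal/mol or less in eight pairs of ten; where the gap is called in electronic energy, in 44 pairs, the order holds in the zero-point-corrected energy in 44, turns in none and is too close to call in none; this pair is one of those counted.

Where a further pair of the class comes in, the estimate of the gap in the zero-point-corrected energy is the gap in electronic energy, to within 0.6 kcal/mol in eight cases of ten; a barrier by itself moves by 0.8 kcal/mol in the median, at least twice as far as a gap (0.3 kcal/mol); none of these numbers says how accurate the harmonic treatment is.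

This pair's gap moves by 0.2 kcal/mol, within the allowance of 0.6 kcal/mol; the pair's order holds: the methoxymethyl member has the lower barrier in electronic energy and in the zero-point-corrected energy.

How often such an estimate holds was counted on some computed cases of the class; for further cases it may hold less often.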